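`CCC[C@:6]12C(C)=[CH:10][C@H:2]([N:1]=[N:4]1)[N:5]=[N:7]2`

Two bonds have to be broken, C6-N7 and N5-C2, and no bond between a new pair of atoms has to be made, in the reaction `CCC[C@:6]12C(C)=[CH:10][C@H:2]([N:1]=[N:4]1)[N:5]=[N:7]2>>CCC[c:6]1c(C)[cH:10][cH:2][n:1][n:4]1.[N:5]#[N:7]`. The step drawn here, read from left to right, is a retro-Diels-Alder loss of dinitrogen from the bicyclic adduct of an azine and an alkyne. The reactant `CCC[C@:6]12[N:7]=[N:5][C@H:2]([CH:10]=C1C)[N:1]=[N:4]2` has two bridgehead carbons, C6 and C2, joined by three bridges of two atoms each: N4 and N1 joined by a double bond, N7 and N5 joined by a double bond, and a carbon-carbon double bond between C10 and the ring carbon that carries the methyl group. C6 bears the propyl group and is bonded to N4, N7 and the methyl-bearing carbon; C2 bears one hydrogen and is bonded to N1, N5 and C10. Loss of the N5-N7 unit gives dinitrogen `[N:5]#[N:7]`, in which N5-N7 is a triple bond. The other product, `CCC[c:6]1[n:4][n:1][cH:2][cH:10]c1C`, is a pyridazine, and its new feature is the bonding around its six-membered ring: C6-N4, C2-N1 and C2-C10 gain double-bond character, while N1-N4 gives up its drawn double bond. C6 now carries the propyl group as its one substituent, and C2 its hydrogen. Counted from the reactant at its lowest located minimum: electronic energies, gas phase, geometries from B3LYP-D3(BJ)/def2-SVP throughout. The barrier of this step: 1.1 kcal/mol at B3LYP-D3(BJ)/def2-SVP; 0.6 kcal/mol at B3LYP-D3(BJ)/def2-TZVP; the move, -0.5 kcal/mol. The median move among 54 steps of its class computed alike is -0.5 kcal/mol; the middle eight tenths reach from -0.6 kcal/mol to -0.4 kcal/mol: this step lies inside that span. On a next step computed alike the B3LYP-D3(BJ)/def2-SVP barrier and the class's median together estimate the barrier that B3LYP-D3(BJ)/def2-TZVP would give, allowance 0.1 kcal/mol: in eight of ten cases or more a counted step stayed within the allowance. Before anything is added, this step's two barriers stand 0.5 kcal/mol apart; counting the median in, the sum is 0.6 kcal/mol, the distance 0.0 kcal/mol: within the allowance. This step belongs to the 54 steps counted.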